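I read the drawing before anything else: `CC[C@@H](C)[NH:4][CH:1]=O>>CC[C@@H](C)[N:4]=[C:1]=O.[H][H]`. N4 bears a sec-butyl group, the hydrogen H4 and the formyl carbon C1. C1 bears a doubly bonded oxygen and the hydrogen H1. I commit to the bookkeeping. C1-H1 breaks. N4-H4 breaks. H4-H1 forms. N4-C1 rises to a double bond. The four reacting atoms C1, N4, H4 and H1 make a ring of four at the saddle point.

What would one expect from the structures alone? The forecaster reasoned that overlap in a four-centre ring is poor and that nothing in the molecule steadies the emerging hydrogen molecule, so it expected a costly climb. The forecaster pictured H1 as hydridic and H4 as protic. It reasoned that the bond from carbon to hydrogen is the weaker one, so C1-H1 should be stretched more. The forecaster thought that the nitrogen lone pair and its conjugation would keep H4 bound until late, so N4-H4 should be stretched less. The forecaster concluded that C1-H1 would be the further along of the two.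

The data set of Grambow, Pattanaik and Green reports no path followed down from this saddle point; it checked that the motion of the imaginary mode fits the bonds that change. The saddle point and the energies at B97-D3/def2-mSVP are the set's: enthalpies in the gas phase, each side as the set optimised it, the molecules of a side together as one complex. Ours, at B3LYP-D3(BJ)/def2-SVP on the set's geometries, are the bond orders (Wiberg, IAO basis), the IAO charges and any energy named at that level.

Now I look at the ring itself. How long are its three changing bonds? The calculation gives lengths of 1.01 Å for H4-H1 and 1.55 Å for C1-H1 and 1.38 Å for N4-H4 at the transition state. For reference, the calculation gives C1-H1 measuring 1.11 Å in the reactant and N4-H4 measuring 1.02 Å. On the bond from carbon: the blind forecast of 1.45 Å for C1-H1 at the transition state came out 0.10 Å too short, which counts as a hit. On the bond from nitrogen: the forecast of 1.30 Å for N4-H4 came out 0.08 Å too short, which counts as a hit.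

How far has each bond come? On the two breaking bonds: C1-H1 has made 61% of its change in bond order, and N4-H4 has made 61% of its change in bond order. On the comparison of these two: the blind forecast that C1-H1 would be further along than N4-H4 at the transition state does not hold: at the transition state, N4-H4 and C1-H1 are about equally far along. On the new bond: H4-H1 has made 36% of its change in bond order at the transition state. I also ask about the bond that is kept, and the calculation gives a bond order of 1.55 for N4-C1.

Is H1 hydridic at the saddle point? The calculation gives a charge of 0.09 e on H1 in the reactant. At the transition state it gives a charge of -0.12 e on H1 at the transition state and a charge of 0.24 e on H4.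

Where does the saddle point stand between the two sides? On its position: this is a central transition state.

Now the energies. How high is the climb? The calculation gives a barrier of 70.6 kcal/mol above the reactant. On that height: the blind forecast of 83.0 kcal/mol for the barrier came out 12.4 kcal/mol too high. How do the two sides compare? The calculation gives a reaction energy that comes to 11.8 kcal/mol. For the way back the calculation gives a 58.8 kcal/mol reverse barrier above the products' complex.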